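In `C[C:3](C)=[S+:5][O-:1].CN(C)C(=O)C[C:4]#[CH:2]>>CN(C)C(=O)C[C:4]1=[CH:2][C:3](C)(C)[S:5][O:1]1`, two methyl groups sit on C3, a methylene group carrying the dimethylamide group sits on C4, and C2 bears a hydrogen. The molecule that holds C3 is the oxide of thioacetone, with its oxygen on sulfur: C3 is double-bonded to S5, and S5, with a formal positive charge, is joined to O1, which has a formal negative charge and stands at the end of the chain of three atoms. The other molecule is a terminal alkyne, with C4 and C2 as its triply bonded carbons; the methylene group links C4 to the carbonyl carbon of the amide, whose nitrogen carries two methyl groups. Two bonds form: C3-C2 joins the carbon bearing the methyl groups to the terminal carbon of the alkyne, and O1-C4 joins the oxygen to the alkyne carbon bearing the methylene group. C3-S5 drops to a single bond, and C2-C4 drops to a double bond. New in the product is a ring of five atoms, with C3, S5 and O1 from the oxide and C2 and C4 from the alkyne; in it C3 is a saturated carbon, and S5 and O1 carry no formal charge.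

For this reaction's class there is a card (a summary in numbers, counted over reactions of one class), made from 35 reactions that we computed ourselves; as drawn, each is a 1,3-dipolar cycloaddition of a sulfine (a thiocarbonyl oxide) to an alkyne; these reactions all pair a thiocarbonyl S-oxide with a terminal alkyne; for each the path counted is the one that bonds the substituted carbon of the alkyne to the oxygen end of the dipole. At ωB97M-V/def2-TZVP//B3LYP-D3(BJ)/def2-SVP in the gas phase, all energies are electronic; a barrier counts from the separated molecules. The barriers on the card centre on a median of 20.0 kcal/mol and, for eight of ten, stay between 18.5 kcal/mol and 23.1 kcal/mol. Estimating each member by the median of all the others gives a mean absolute error of 1.4 kcal/mol, and 66% of the members come out within two kcal/mol. The other members' median gives this reaction 19.9 kcal/mol. The barrier that the calculation finds for this reaction is 22.2 kcal/mol. This reaction's barrier falls inside the span of eight of ten of the card's barriers. The estimate missed by 2.3 kcal/mol, too low; that is larger than the card's mean error of 1.4 kcal/mol. At the saddle point, for C3-C2 eight of ten of the card's reactions have 2.11 Å to 2.25 Å, the card estimates 2.15 Å, and the calculation gives 2.15 Å; for O1-C4 eight of ten of the card's reactions have 2.08 Å to 2.35 Å, the card estimates 2.25 Å, and the calculation gives 2.28 Å.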